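The bonds to be made and broken are read from the drawn reaction `CC(C)(C)[C:8](/[CH:4]=[CH:9]\[CH:7]=[CH:5]\C)=[C:6]=O>>CC(C)(C)[C:8]1=[CH:4][CH:9]=[CH:7][C@H:5](C)[C:6]1=O`. As drawn, from left to right, this step is a six-electron ring closure of a dienylketene to a cyclohexa-2,4-dienone. In the reactant `C/[CH:5]=[CH:7]/[CH:9]=[CH:4]\[C:8](=[C:6]=O)C(C)(C)C`, C6 is the central carbon of the ketene, doubly bonded to oxygen and to C8. C8 carries a tert-butyl group and the chain of C4, C9, C7 and C5, in which C4-C9 and C7-C5 are drawn as double bonds, joined by the single bond C9-C7. C5, the end of that chain, bears a methyl group and one hydrogen. One bond forms, C6-C5, joining the ketene carbon to the chain end, and no pair of bonded atoms comes apart. The drawn bond orders shift along the chain: C6-C8 drops to a single bond, C8-C4 rises to a double bond, C4-C9 drops to a single bond, C9-C7 rises to a double bond, and C7-C5 drops to a single bond. New in the product `C[C@H:5]1[CH:7]=[CH:9][CH:4]=[C:8](C(C)(C)C)[C:6]1=O` are the six-membered carbon ring, the ketone at C6 and a stereocentre at C5. Electronic energies in the gas phase, barriers from the reactant at its lowest located minimum; both levels on geometries from B3LYP-D3(BJ)/def2-SVP. From B3LYP-D3(BJ)/def2-SVP to ωB97M-V/def2-TZVP this step's barrier goes from 10.2 kcal/mol to 13.8 kcal/mol: by +3.6 kcal/mol. Among the 115 steps of its class computed alike the median move is +2.8 kcal/mol; between +2.0 kcal/mol and +3.5 kcal/mol lie eight of ten: this step lies over the upper end of that span. For a next step computed alike expect the barrier at ωB97M-V/def2-TZVP within 0.8 kcal/mol of its barrier at B3LYP-D3(BJ)/def2-SVP plus the class's median: the sum lay that near in eight of ten or more of the steps counted. This step's own barriers, 10.2 kcal/mol at B3LYP-D3(BJ)/def2-SVP and 13.8 kcal/mol at ωB97M-V/def2-TZVP, differ by 3.6 kcal/mol; with the median added the sum reads 13.0 kcal/mol and misses by 0.8 kcal/mol: within the allowance; the allowance is the longer of the span's two sides from the median, so a step beyond the end nearer the median can still lie within the allowance. This step belongs to the 115 steps counted.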